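`O=C1NCC[CH2:6][NH:1]1`

Two bonds have to break and one has to form: C6-H6a breaks, C6-H6b breaks, and H6a-H6b forms. Both hydrogens sit on the same ring carbon, C6, the methylene group next to N1 in the six-membered cyclic urea `O=C1NCC[CH2:6][NH:1]1`. They leave as a hydrogen molecule, `[H][H]`, and the ring that stays is drawn as `O=C1NCC[C-:6]=[NH+:1]1`, with a negative formal charge on C6, a positive one on N1, and a double bond between these two atoms where the starting material has a single bond. With labels, the whole step reads `O=C1NCC[CH2:6][NH:1]1>>[H][H].O=C1NCC[C-:6]=[NH+:1]1`.

At the saddle point the reacting atoms C6, H6a and H6b form a ring of three atoms. Nothing else in the molecule is drawn differently afterwards: the carbonyl group, the second nitrogen and the other two methylene groups stay as they were.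

As somebody who makes compounds, I ask two things of such a step. How high is the climb to that saddle point? And how much does the figure depend on the method chosen to evaluate it?

A word on conventions comes before any figure: what follows is electronic energy at B3LYP-D3(BJ)/def2-SVP in the gas phase wherever nothing else is named, with each barrier counted from the minimum at the reactant end of the path.

For the climb, the calculation gives a barrier of 81.6 kcal/mol in electronic energy above the minimum at the reactant end of the path at B3LYP-D3(BJ)/def2-SVP in the gas phase. The energy of the products against the starting urea comes out as a reaction energy of 69.7 kcal/mol in electronic energy between the minima at the two ends of the path at B3LYP-D3(BJ)/def2-SVP in the gas phase.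

Now the same functional with its dispersion term taken away. The calculation then gives a barrier of 82.4 kcal/mol in electronic energy above the minimum at the reactant end of the path at B3LYP/def2-SVP//B3LYP-D3(BJ)/def2-SVP in the gas phase, and a reaction energy of 69.0 kcal/mol in electronic energy between the minima at the two ends of the path at B3LYP/def2-SVP//B3LYP-D3(BJ)/def2-SVP in the gas phase. As for the correction itself, at B3LYP-D3(BJ)/def2-SVP, in electronic energy, the D3(BJ) dispersion term moves the barrier, counted from the minimum at the reactant end of the path, by 0.8 kcal/mol, which counts as about the same.

Then the other functional with its own basis set. Here the calculation gives a barrier of 89.3 kcal/mol in electronic energy above the minimum at the reactant end of the path at M06-2X/def2-TZVP//B3LYP-D3(BJ)/def2-SVP in the gas phase, along with a reaction energy of 70.0 kcal/mol in electronic energy between the minima at the two ends of the path at M06-2X/def2-TZVP//B3LYP-D3(BJ)/def2-SVP in the gas phase. According to the calculation, going from B3LYP-D3(BJ)/def2-SVP to M06-2X/def2-TZVP//B3LYP-D3(BJ)/def2-SVP, in electronic energy in the gas phase, raises the barrier, counted from the minimum at the reactant end of the path, by 7.7 kcal/mol.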